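`O=C[C@@]1(Cl)C[C@@H:2]2[CH:3]=[CH:4][C@H:8]1[C:9](=O)[O:5]2>>O=[C:9]=[O:5].O=C[C@@]1(Cl)C[CH:2]=[CH:3][CH:4]=[CH:8]1`

`O=C[C@]1(c2ccccc2)C[C@H:2]2[CH:3]=[CH:4][C@@H:8]1[C:9](=O)[O:5]2>>O=[C:9]=[O:5].O=C[C@]1(c2ccccc2)C[CH:2]=[CH:3][CH:4]=[CH:8]1`

One class holds both reactions shown: taken from left to right as drawn, either one is a retro-Diels-Alder loss of carbon dioxide from the bicyclic adduct of a 2-pyrone and an alkene.

The chloro member and the phenyl member start from the same skeleton: a six-membered carbon ring spanned by a two-atom lactone bridge, with a formyl group on one ring carbon. On the left-hand side of each reaction, C2 and C8 are the bridgeheads, C3 and C4 carry the ring's double bond, and the lactone bridge runs from C8 through the carbonyl carbon C9 to O5 and on to C2. The right-hand side of each holds two molecules: carbon dioxide, made up of C9, O5 and the carbonyl oxygen, and a cyclohexadiene containing C2, C3, C4 and C8.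

For both members, two bonds break: C8-C9 and C2-O5. As drawn, C3-C2 rises to a double bond, C8-C4 rises to a double bond, C4-C3 drops to a single bond, and O5-C9 rises to a double bond.

The changed group stands on the ring carbon that bears the formyl group: a chlorine atom in the chloro member, a phenyl ring in the phenyl member. That ring carbon is unlabelled and is bonded to C8, and the group itself is bonded to no labelled atom. The group sits next to an atom whose bonds change on each side: on the left, C8 is a bridgehead bonded to C9; on the right, C8 is one end of the C8-C4 double bond.

Lower means more negative or less positive, and a lower member is named only where the two differ by more than 1.0 kcal/mol; both reaction energies are defined alike: the difference between the separate, relaxed molecules of the two sides, with the left-hand side subtracted; the same structures, those optimised at B3LYP-D3(BJ)/def2-SVP, are used at both levels; the reaction energies compared are electronic ones, for the gas phase.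

At B3LYP-D3(BJ)/def2-SVP the reaction energy of the chloro member is -7.2 kcal/mol and that of the phenyl member -4.8 kcal/mol; the two differ by 2.4 kcal/mol, with the chloro member the lower.

The reaction energies at B3LYP-D3(BJ)/def2-TZVP are -14.1 kcal/mol (the chloro member) and -11.5 kcal/mol (the phenyl member), so that the chloro member lies 2.6 kcal/mol lower.

On paper, the phenyl member's reaction forwards and the chloro member's backwards add up to an exchange, whose energy is the phenyl member's reaction energy less the chloro member's.

Putting B3LYP-D3(BJ)/def2-TZVP in place of B3LYP-D3(BJ)/def2-SVP shifts the chloro member's reaction energy by -6.9 kcal/mol and the phenyl member's by -6.7 kcal/mol; with its sign, the difference is +2.4 kcal/mol before and +2.6 kcal/mol after the change, 0.2 kcal/mol apart.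

For 115 counted pairs from 117 reactions of the class, one reaction energy shifts by 6.5 kcal/mol and a pair's difference by 0.2 kcal/mol (median sizes); in eight pairs out of ten the difference changes by 0.5 kcal/mol at most; of 53 pairs with a lower member at B3LYP-D3(BJ)/def2-SVP, that member is still the lower at B3LYP-D3(BJ)/def2-TZVP in 50, the other one in none, and the call is too close in 3; this pair is one of the pairs counted for the class.

For a pair of the class that was not counted, carry the difference at B3LYP-D3(BJ)/def2-SVP over unchanged; eight times out of ten the difference at B3LYP-D3(BJ)/def2-TZVP lies within 0.5 kcal/mol of that; of the 53 ranked pairs the ranking survives in 50; for a single reaction energy the median shift is 6.5 kcal/mol: at least twice a difference's 0.2 kcal/mol; agreement between the two settings is counted; the accuracy of either level is a separate matter.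

This pair: a change of 0.2 kcal/mol in the difference, within the 0.5 kcal/mol that covers eight pairs in ten; at B3LYP-D3(BJ)/def2-SVP as at B3LYP-D3(BJ)/def2-TZVP, the lower reaction energy belongs to the chloro member.

How often such an estimate holds was counted on some computed cases of the class; for further cases it may hold less often.

The reaction energies are better taken from ωB97M-V/def2-TZVP, which on the same geometries gives -4.9 kcal/mol for the chloro member and -3.6 kcal/mol for the phenyl member.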